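`C1C[C:8](=[O+:4][O-:1])C1.Fc1cccc(C[SH:7])c1`

The bonds to make and break are C8-S7, O1-H7 and S7-H7, and you will find their heavy atoms labelled in the reaction as drawn: `C1C[C:8](=[O+:4][O-:1])C1.Fc1cccc(C[SH:7])c1>>Fc1cccc(C[S:7][C:8]2([O:4][OH:1])CCC2)c1`. The step drawn here, read from left to right, is an addition of the S-H bond of a single thiol molecule across a carbonyl oxide, computed in the gas phase.

What do you have on the left? One molecule is built on a ring of four carbon atoms. One of those ring carbons is C8, which carries a double bond to O4. O4 bears a formal positive charge and is bonded to O1, and O1 bears a formal negative charge. The other molecule is the thiol, a benzene ring with a fluorine atom and, meta to that fluorine, a methylene group. The methylene carbon carries S7, and S7 carries H7.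

And on the right? You find one neutral molecule, with the formal charges of O4 and O1 gone. The C8-S7 bond forms, which makes S7 a thioether sulfur, linked on one side to the methylene carbon and on the other to C8. Where does H7 end up? H7 passes from S7 to O1: the S7-H7 bond breaks and the O1-H7 bond forms. O1 is now the hydroxyl oxygen of a hydroperoxy group, and O4 is the oxygen of that group that is bonded to the ring. What has happened at C8? The C8-O4 bond drops to a single bond. On the left C8 has three bonded neighbours, two ring carbons and O4; on the right it has four, with S7 as the new one.

The two levels differ in how the energy is computed, not in the structures: the geometries are those of B3LYP-D3(BJ)/def2-SVP; all energies are electronic energies in the gas phase; reaction energies are differences between the separate, relaxed molecules of the two sides. For this step the calculation gives a reaction energy of -52.0 kcal/mol at M06-2X/def2-TZVP and of -51.2 kcal/mol at ωB97M-V/def2-TZVP: the reaction energy shifts by +0.8 kcal/mol. In this class, with 92 steps counted, the same change of level shifts the reaction energy by +0.9 kcal/mol in the median, by +0.7 kcal/mol to +1.2 kcal/mol in eight of ten; among those counted, this step lies inside that span. On a further step of the class, its reaction energy at M06-2X/def2-TZVP plus 0.9 kcal/mol stands for the one at ωB97M-V/def2-TZVP, give or take 0.3 kcal/mol, that span's farthest reach from its median; that margin is on the change of level alone. Worked on this step, -52.0 kcal/mol plus 0.9 kcal/mol makes -51.1 kcal/mol; at ωB97M-V/def2-TZVP the calculation gives -51.2 kcal/mol, a gap of 0.1 kcal/mol, inside the margin; without the median shift the two values lie 0.8 kcal/mol apart.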